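Start with what the forecaster could see, and what it could not. It had the structures, the bonds that change, the level and the medium, and it had no number of the calculation. Here is the reaction as drawn: `CC(C)/[C:9](C)=[S+:8]/[O-:1].COC(=O)[CH:2]=[CH2:7]>>COC(=O)[C@H:2]1[C@@:9](C)(C(C)C)[S:8][O:1][CH2:7]1`. As drawn, from left to right, this step is a 1,3-dipolar cycloaddition of a sulfine (a thiocarbonyl oxide) to an alkene. Partner A is `C/[C:9](=[S+:8]\[O-:1])C(C)C`, which bears O1, S8 and C9, and partner B is `[CH2:7]=[CH:2]C(=O)OC`, which bears C2 and C7.

What can you read off these structures? In partner A, O1 carries the formal negative charge, S8 carries the formal positive charge, and C9 bears a methyl group and an isopropyl group. In partner B, C2 bears the ester group and C7 is the methylene end. Two bonds form, C9-C2 and O1-C7, and the product is a ring of five atoms: C2, C9, S8, O1 and C7.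

How would someone reason from there, with only this to go on? The forecaster reasoned that O1 would be the nucleophilic end of the dipole. It expected C7 to be the electrophilic end, polarised by the ester group on C2. The forecaster argued that O1-C7 should therefore be clearly advanced at the transition state. It thought that C9-C2 would lag well behind, because C9 would become a quaternary centre joined to a carbon bearing the ester. It also assumed a weaker electronic driving force at that end.

What about the height of the climb? The forecaster reasoned that the two groups on C9 would raise the barrier, and it expected the ester group to lower it somewhat. It guessed a value for the barrier from these two effects. It pictured one bond well formed and the other barely begun, with the ring still short of its final shape. It concluded that the transition state would be central.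

Now to the calculation. The optimised saddle point has a single imaginary frequency of 448i cm-1, and the path runs in one stage. Look at the new carbon-carbon bond, and you find C9-C2 measuring 2.41 Å at the transition state. The forecast of 2.50 Å for C9-C2 came out 0.09 Å too long, which counts as a hit. Turn to the new carbon-oxygen bond, and the structure has O1-C7 measuring 1.89 Å. The forecast of 2.05 Å for O1-C7 came out 0.16 Å too long. At the other end of the path you have C9-C2 measuring 1.57 Å at the product end of the path and O1-C7 measuring 1.41 Å.

For the next question you need one convention: charges are IAO charges and bond orders are Wiberg bond orders in the IAO basis, at B3LYP-D3(BJ)/def2-SVP. What do the electrons say at the saddle point? The two new bonds stand at a C9-C2 bond order of 0.30 at the transition state and an O1-C7 bond order of 0.49. The bonds already present in the partners stand at a C9-S8 bond order of 1.32, a C2-C7 bond order of 1.38 and an S8-O1 bond order of 1.07. Put as progress, C9-C2 has made 31% of its change in bond order, and O1-C7 has made 50% of its change in bond order. The two forming bonds have made 40% of their change in bond order on average, and the structure has a synchronicity of 0.77 at the transition state. As for the look of the transition state, the blind forecast that the transition state would be central holds: the saddle point is central.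

Has charge moved between the two molecules? Partner A has given up 0.05 e of charge at the transition state, and partner B has taken up 0.05 e of charge at the transition state. The frontier orbitals offer a comparison for the two possible directions of flow: the gap from the HOMO of partner B to the LUMO of partner A at B3LYP-D3(BJ)/def2-SVP, 5.9 eV, is larger than the gap from the HOMO of partner A to the LUMO of partner B at B3LYP-D3(BJ)/def2-SVP, 4.9 eV.

What does it cost to reach this geometry? From here on, energies are given in electronic energy at ωB97M-V/def2-TZVP//B3LYP-D3(BJ)/def2-SVP in the gas phase, unless something else is named, and a barrier is counted from the complex of the two partners. Begin with the price of bending each molecule: the electronic distortion energy of partner B at B3LYP-D3(BJ)/def2-SVP in the gas phase, 10.3 kcal/mol, is smaller than that of partner A, 17.7 kcal/mol. Between the bent partners the calculation has an electronic interaction energy of -20.9 kcal/mol between the two distorted partners at the transition state at B3LYP-D3(BJ)/def2-SVP in the gas phase.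

Where does the path finish? The step comes with a reaction energy of -22.1 kcal/mol in electronic energy between the minima at the two ends of the path at ωB97M-V/def2-TZVP//B3LYP-D3(BJ)/def2-SVP in the gas phase.

And how high is the climb from the complex? With the saddle point and the minima on both sides kept as optimised at B3LYP-D3(BJ)/def2-SVP, the barrier in electronic energy above the complex of the two partners in the gas phase comes to 16.0 kcal/mol at B3LYP-D3(BJ)/def2-SVP, 18.9 kcal/mol at B3LYP/6-31G(d), 14.5 kcal/mol at PBE0-D3(BJ)/def2-SVP, 21.5 kcal/mol at ωB97X-D/6-311+G(d,p) and 24.0 kcal/mol at ωB97M-V/def2-TZVP. The blind forecast of 17.0 kcal/mol for the barrier in electronic energy above the complex of the two partners at ωB97M-V/def2-TZVP//B3LYP-D3(BJ)/def2-SVP in the gas phase came out 7.0 kcal/mol too low.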